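Start with the ring as drawn. The reactant `C[c:6]1[n:8][n:5][n:2]([CH3:1])[cH:4]1` is a five-membered ring holding three nitrogens in a row, N2, N5 and N8, and two carbons, C4 and C6. N2 carries a methyl group, C1. Next to N2 sits C4, which bears a hydrogen, and beyond that comes C6, which bears the other methyl group and is joined to N8.

The product `C[C:6]1=[N:8][N:5]=[N:2][C@H:4]1[CH3:1]` keeps the same five ring atoms. What has moved is the methyl group C1: it has left N2 and now stands on the neighbouring carbon C4, which keeps its hydrogen and has four single bonds. So C1-N2 breaks and C1-C4 forms, a shift of a methyl group from one ring atom to the one beside it. The product is drawn with a double bond between N2 and N5 and another between C6 and N8, and C4-C6 is drawn single there.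

For a chemist reading this, the questions are practical ones. How high is the barrier for moving a methyl group from nitrogen to carbon in this ring? What does the product cost against the starting ring? And how does the answer read when the same saddle point and the same minima are handed to another level?

Before any energy, the convention: what follows is electronic energy at B3LYP-D3(BJ)/def2-SVP in the gas phase wherever nothing else is named, with each barrier counted from the minimum at the reactant end of the path. At the level that found the geometries, the methyl shift shows a barrier of 72.5 kcal/mol in electronic energy above the minimum at the reactant end of the path at B3LYP-D3(BJ)/def2-SVP in the gas phase. For the product against the starting ring, the same treatment gives a reaction energy in electronic energy between the minima at the two ends of the path at B3LYP-D3(BJ)/def2-SVP in the gas phase that comes to 22.8 kcal/mol.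

Now the other levels, taken as single points. The first one yields a barrier of 73.0 kcal/mol in electronic energy above the minimum at the reactant end of the path at B3LYP/def2-SVP//B3LYP-D3(BJ)/def2-SVP in the gas phase. Its companion number is a reaction energy in electronic energy between the minima at the two ends of the path at B3LYP/def2-SVP//B3LYP-D3(BJ)/def2-SVP in the gas phase that comes to 23.7 kcal/mol. As for the shift, set against B3LYP-D3(BJ)/def2-SVP, B3LYP/def2-SVP//B3LYP-D3(BJ)/def2-SVP moves the barrier, counted from the minimum at the reactant end of the path, by 0.5 kcal/mol, which counts as about the same, both in electronic energy in the gas phase.

The remaining level returns a barrier of 68.4 kcal/mol in electronic energy above the minimum at the reactant end of the path at M06-2X/def2-TZVP//B3LYP-D3(BJ)/def2-SVP in the gas phase. Alongside it stands a reaction energy in electronic energy between the minima at the two ends of the path at M06-2X/def2-TZVP//B3LYP-D3(BJ)/def2-SVP in the gas phase that comes to 20.2 kcal/mol. For the barrier's shift, set against B3LYP-D3(BJ)/def2-SVP, M06-2X/def2-TZVP//B3LYP-D3(BJ)/def2-SVP lowers the barrier, counted from the minimum at the reactant end of the path, by 4.1 kcal/mol, both in electronic energy in the gas phase.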